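Which bonds have to be made, and which broken, in `O=C(C(F)(F)F)[C:9]#[N+:5][S-:4].c1coc([C:7]#[N:1])n1>>O=C(C(F)(F)F)[c:9]1[n:5][s:4][c:7](-c2ncco2)[n:1]1`? C9-N1 and S4-C7 are the two new bonds. No atom parts from its neighbour in the drawing. C9-N5 and N1-C7 are triple bonds on the left and bonds of a ring on the right. C9 carries the trifluoroacetyl group on both sides, and C7 carries the oxazole ring on both sides. S4 is the terminal sulfur with the formal negative charge, and N5 is the nitrogen with the formal positive charge. C9, N5, S4, C7 and N1 end up as the five atoms of a new ring.

The step drawn here, read from left to right, is a 1,3-dipolar cycloaddition of a nitrile sulfide to a nitrile.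

What has to be known before a barrier can be trusted as a number at all? The origin of the structures comes first. The saddle point and the minima on both sides were optimised at B3LYP-D3(BJ)/def2-SVP, and each other level named here is a single point on those geometries. A sceptic then has two questions for this one saddle point. How much does its barrier differ from level to level? And how high is it at each of them? The level is B3LYP-D3(BJ)/def2-SVP in the gas phase and the energies are given in electronic energy, unless something else is named; a barrier is counted from the separated molecules.

Start with the differences, and with the level whose functional shares its name with that of the geometry. Set against B3LYP-D3(BJ)/def2-SVP, B3LYP/6-31G(d)//B3LYP-D3(BJ)/def2-SVP raises the barrier, counted from the separated molecules, by 6.5 kcal/mol, both in electronic energy in the gas phase. Two levels remain, each with a functional of another name, and both use the same basis set. Set against B3LYP-D3(BJ)/def2-SVP, M06-2X/6-311+G(d,p)//B3LYP-D3(BJ)/def2-SVP raises the barrier, counted from the separated molecules, by 3.7 kcal/mol, both in electronic energy in the gas phase. Set against B3LYP-D3(BJ)/def2-SVP, ωB97X-D/6-311+G(d,p)//B3LYP-D3(BJ)/def2-SVP raises the barrier, counted from the separated molecules, by 5.5 kcal/mol, both in electronic energy in the gas phase.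

Differences alone give no height, so what are the barriers themselves? The saddle point carries a 2.6 kcal/mol barrier in electronic energy above the separated molecules at B3LYP-D3(BJ)/def2-SVP in the gas phase. Taking the single points in the same order, the first gives a 9.1 kcal/mol barrier in electronic energy above the separated molecules at B3LYP/6-31G(d)//B3LYP-D3(BJ)/def2-SVP in the gas phase. The second gives a 6.3 kcal/mol barrier in electronic energy above the separated molecules at M06-2X/6-311+G(d,p)//B3LYP-D3(BJ)/def2-SVP in the gas phase. The third gives an 8.1 kcal/mol barrier in electronic energy above the separated molecules at ωB97X-D/6-311+G(d,p)//B3LYP-D3(BJ)/def2-SVP in the gas phase.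

A barrier leaves open how the two ends of the step lie against each other. Where does the ring product stand relative to the nitrile sulfide and the nitrile? The level of the geometry has a reaction energy in electronic energy between the separate, relaxed molecules of the two sides at B3LYP-D3(BJ)/def2-SVP in the gas phase that comes to -58.0 kcal/mol. The first single point brings a reaction energy in electronic energy between the separate, relaxed molecules of the two sides at B3LYP/6-31G(d)//B3LYP-D3(BJ)/def2-SVP in the gas phase that comes to -51.9 kcal/mol. The second brings a reaction energy in electronic energy between the separate, relaxed molecules of the two sides at M06-2X/6-311+G(d,p)//B3LYP-D3(BJ)/def2-SVP in the gas phase that comes to -61.1 kcal/mol. The third brings a reaction energy in electronic energy between the separate, relaxed molecules of the two sides at ωB97X-D/6-311+G(d,p)//B3LYP-D3(BJ)/def2-SVP in the gas phase that comes to -62.2 kcal/mol.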